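Bonds to make and break, by atom label, read from the drawing: `[CH:1]#[N+:6][O-:8].O=C/[CH:9]=[CH:3]/c1ccco1>>O=C[C@H:9]1[O:8][N:6]=[CH:1][C@@H:3]1c1ccco1`. The step drawn here, read from left to right, is a 1,3-dipolar cycloaddition of a nitrile oxide to an alkene. C1-C3 and O8-C9 are the two new bonds, and no pair of atoms bonded on the reactant side comes apart. The nitrile oxide `[CH:1]#[N+:6][O-:8]` is a chain of three heavy atoms: C1 carries one hydrogen and a triple bond to N6, N6 has the formal positive charge and O8 the formal negative one. Its partner `O=C/[CH:9]=[CH:3]/c1ccco1` is an alkene with C3-C9 as the double bond. C9 carries a hydrogen and a formyl group. C3 carries a hydrogen and a furan ring, attached through the furan carbon next to the furan oxygen, and the two groups stand trans across C3-C9. The product `O=C[C@H:9]1[O:8][N:6]=[CH:1][C@@H:3]1c1ccco1` has no formal charges. Its new five-membered ring runs O8, C9, C3, C1, N6 and back to O8. C3-C9 drops to a single bond. C1-N6 is a triple bond on the reactant side and a double bond on the product side. C3 and C9 are stereocentres in the product, each with its configuration drawn. Both levels are run on one set of geometries, from B3LYP-D3(BJ)/def2-SVP; each reaction energy is taken between the separate, relaxed molecules of the two sides; the comparison is of electronic energies in the gas phase. This step's reaction energy reads -36.0 kcal/mol at M06-2X/def2-TZVP and -40.3 kcal/mol at ωB97M-V/def2-TZVP; that is a shift of -4.3 kcal/mol. Over 1,539 counted steps of this class, the median shift is -4.3 kcal/mol, with eight of ten between -5.1 kcal/mol and -3.3 kcal/mol; this step is among those counted and lies inside that span. For a further step in this class, its reaction energy at M06-2X/def2-TZVP less 4.3 kcal/mol stands for the one at ωB97M-V/def2-TZVP, with a margin of 1.0 kcal/mol, that span's farthest reach from its median; that margin is on the change of level alone. On this step -36.0 kcal/mol less 4.3 kcal/mol gives -40.3 kcal/mol, which is the value computed at ωB97M-V/def2-TZVP to the tenth.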